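`CCO[C@H:9](C)[CH2:6][O:3][CH:5]=[O:7]`

An ethoxy group sits on C9, the carbon that holds H9, and the neighbouring methylene carbon C6 carries the formate group through O3. The step as drawn is `CCO[C@H:9](C)[CH2:6][O:3][CH:5]=[O:7]>>CCO[C:9](C)=[CH2:6].[O:3]=[CH:5][OH:7]`. As drawn, from left to right, this step is an ester pyrolysis (syn elimination of an acid from a carboxylic or carbonic ester).

What stands on each side? On the left stands the formate ester `CCO[C@H:9](C)[CH2:6][O:3][CH:5]=[O:7]`, with C9 as a stereocentre. On the right stand the enol ether `C=C(C)OCC` and formic acid `O=CO`.

Which bonds are gone? H9-C9 breaks, taking H9 off C9. C6-O3 breaks, parting the formate group from the carbon chain.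

Which bond is new? H9-O7 forms, on the oxygen that is the carbonyl oxygen of the ester.

What becomes of the bonds that remain between the reacting atoms? C9-C6 rises to a double bond, and the ethoxy oxygen stands directly on it. O3-C5 rises to a double bond, and C5-O7 drops to a single bond. The stereocentre at C9 is gone on the right side.

Throughout this class one molecule becomes two; geometries, harmonic frequencies and energies are all computed at B3LYP-D3(BJ)/def2-SVP in the gas phase; each reaction energy is the difference between the separate, relaxed molecules of the two sides: what the product side has, less what the reactant side has. This step's reaction energy is 12.2 kcal/mol in electronic energy and 8.8 kcal/mol with zero-point energy: a correction of -3.4 kcal/mol. Zero-point energy is what vibrations hold even at absolute zero; two molecules made from one have fewer vibrations together than the one had. Taking every class together, over 8,144 computed steps in which one molecule becomes two, none larger than 24 non-hydrogen atoms, the corrections centre on a median of -3.8 kcal/mol, with four in five between -5.0 kcal/mol and -2.4 kcal/mol; so a step of no known class is estimated by its electronic reaction energy less 3.8 kcal/mol, with 1.4 kcal/mol as the margin. Within the class, over 226 counted steps, the correction has its median at -3.0 kcal/mol; -3.5 kcal/mol to -2.4 kcal/mol holds four of five; the step told here stands inside that range. On a further step of the class the estimate of the reaction energy with zero-point energy is its electronic reaction energy less 3.0 kcal/mol, give or take 0.6 kcal/mol, that range's farthest reach from its median; what the margin covers is the correction's spread, not the error of a reaction energy. On this step the coarser rule gives 8.4 kcal/mol against 8.8 kcal/mol computed: 0.4 kcal/mol apart, inside the coarser rule's margin of 1.4 kcal/mol. With the class known, 12.2 kcal/mol less 3.0 kcal/mol comes to 9.2 kcal/mol, which leaves 0.4 kcal/mol to the computed 8.8 kcal/mol, inside the class's margin of 0.6 kcal/mol; on this step neither rule is the closer.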